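`C/[N:4]=[C:6](\C(F)(F)F)[O:2][c:1]1ccccc1`

C1-N4 forms, C1-O2 breaks, O2-C6 rises to a double bond and C6-N4 drops to a single bond. Read the reactant `C/[N:4]=[C:6](/[O:2][c:1]1ccccc1)C(F)(F)F` with care before trusting any number: the phenyl ring is attached to O2 through C1, O2 is bonded to C6, C6 carries the trifluoromethyl group, and N4, double-bonded to C6, carries the methyl group. In the product `C[N:4]([C:6](=[O:2])C(F)(F)F)[c:1]1ccccc1` the phenyl ring stands on N4, which now holds the methyl group, C1 and C6, and O2 is bonded to C6 alone.

The saddle point and the minima on both sides were optimised at B3LYP-D3(BJ)/def2-SVP. What has to be known next? How high does that saddle point stand, what is the energy balance of the step, and do those figures survive a change of level? Start with the level of the optimisation. The level is B3LYP-D3(BJ)/def2-SVP in the gas phase and the energies are given in electronic energy, unless something else is named; a barrier is counted from the reactant at its lowest located minimum. The calculation finds a 43.7 kcal/mol barrier in electronic energy above the reactant at its lowest located minimum at B3LYP-D3(BJ)/def2-SVP in the gas phase. The balance of the step is a reaction energy in electronic energy between the separate, relaxed molecules of the two sides at B3LYP-D3(BJ)/def2-SVP in the gas phase that comes to -21.7 kcal/mol.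

Every other level here is a single point on those geometries, and each one has to be questioned separately. The first keeps the basis set of the optimisation. A single point there brings a 44.3 kcal/mol barrier in electronic energy above the reactant at its lowest located minimum at B3LYP/def2-SVP//B3LYP-D3(BJ)/def2-SVP in the gas phase. Its balance for the step is a reaction energy in electronic energy between the separate, relaxed molecules of the two sides at B3LYP/def2-SVP//B3LYP-D3(BJ)/def2-SVP in the gas phase that comes to -19.4 kcal/mol. How large is the shift? In electronic energy in the gas phase, the change from B3LYP-D3(BJ)/def2-SVP to B3LYP/def2-SVP//B3LYP-D3(BJ)/def2-SVP moves the barrier, counted from the reactant at its lowest located minimum, by 0.6 kcal/mol, which counts as about the same.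

What happens when the basis set is the part that changes? Here the calculation yields a 43.1 kcal/mol barrier in electronic energy above the reactant at its lowest located minimum at B3LYP-D3(BJ)/6-31G(d)//B3LYP-D3(BJ)/def2-SVP in the gas phase. The balance of the step is a reaction energy in electronic energy between the separate, relaxed molecules of the two sides at B3LYP-D3(BJ)/6-31G(d)//B3LYP-D3(BJ)/def2-SVP in the gas phase that comes to -20.6 kcal/mol. And the shift? In electronic energy in the gas phase, the change from B3LYP-D3(BJ)/def2-SVP to B3LYP-D3(BJ)/6-31G(d)//B3LYP-D3(BJ)/def2-SVP moves the barrier, counted from the reactant at its lowest located minimum, by 0.6 kcal/mol, which counts as about the same.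

Two levels remain, and each differs from the optimisation in both functional and basis set. What barrier comes out of the first of them? A single point returns a 41.9 kcal/mol barrier in electronic energy above the reactant at its lowest located minimum at PBE0-D3(BJ)/def2-TZVP//B3LYP-D3(BJ)/def2-SVP in the gas phase. Its balance for the step is a reaction energy in electronic energy between the separate, relaxed molecules of the two sides at PBE0-D3(BJ)/def2-TZVP//B3LYP-D3(BJ)/def2-SVP in the gas phase that comes to -21.4 kcal/mol. What shift is that? In electronic energy in the gas phase, the change from B3LYP-D3(BJ)/def2-SVP to PBE0-D3(BJ)/def2-TZVP//B3LYP-D3(BJ)/def2-SVP lowers the barrier, counted from the reactant at its lowest located minimum, by 1.8 kcal/mol.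

One level is still unasked. Its single point brings a 47.3 kcal/mol barrier in electronic energy above the reactant at its lowest located minimum at M06-2X/6-311+G(d,p)//B3LYP-D3(BJ)/def2-SVP in the gas phase. The balance of the step is a reaction energy in electronic energy between the separate, relaxed molecules of the two sides at M06-2X/6-311+G(d,p)//B3LYP-D3(BJ)/def2-SVP in the gas phase that comes to -21.3 kcal/mol. And the shift here? In electronic energy in the gas phase, the change from B3LYP-D3(BJ)/def2-SVP to M06-2X/6-311+G(d,p)//B3LYP-D3(BJ)/def2-SVP raises the barrier, counted from the reactant at its lowest located minimum, by 3.6 kcal/mol.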